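The bonds to be made and broken can be read from the labelled reaction `O=C(C(F)(F)F)[C:6]1([N+:2](=[O:8])[O-:1])CCC[CH2:9]1>>O=C(C(F)(F)F)[C:6]1=[CH:9]CCC1.[N:2](=[O:8])[OH:1]`: H9-O1 forms, while H9-C9 and C6-N2 break.

As drawn, from left to right, this step is a five-centre loss of nitrous acid from a nitroalkane.

The reactant, `O=C(C(F)(F)F)[C:6]1([N+:2](=[O:8])[O-:1])CCC[CH2:9]1`, is a cyclopentane in which one ring carbon carries both a nitro group and a trifluoroacetyl group. That ring carbon is C6, and it bears no hydrogen. The nitro group is attached to C6 through N2. As drawn, N2 has a formal positive charge and O1 a formal negative charge, while O8 is the uncharged oxygen of the group. The oxygen that receives the hydrogen is thus the negatively charged one as drawn. C9 is a ring methylene directly bonded to C6, and H9 is one of its two hydrogens.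

The product side holds two molecules. One of them, `O=C([C:6]1=[CH:9]CCC1)C(F)(F)F`, is a cyclopentene: C9-C6 rises to a double bond, and C9 is left with one hydrogen. The trifluoroacetyl group stands on C6, which is now a carbon of that double bond. The other molecule, `[O:8]=[N:2][OH:1]`, is the nitrous acid, with the former H9 on O1 and with no formal charge on any atom.

Energies, geometries and harmonic frequencies alike come from B3LYP-D3(BJ)/def2-SVP, gas phase; both reaction energies are differences between the separate, relaxed molecules of the two sides, product side less reactant side; throughout this class one molecule becomes two. This step's reaction energy is 18.0 kcal/mol in electronic energy and 14.2 kcal/mol with zero-point energy: a correction of -3.8 kcal/mol. Zero-point energy is what vibrations hold even at absolute zero, and the correction is its change from the reactant side to the product side; one molecule ends as two, so some vibrations have turned into free motion, and the product side holds less zero-point energy. Over 8,900 computed steps of every class in which one molecule becomes two (up to 27 non-hydrogen atoms), the corrections have their median at -3.7 kcal/mol; -5.0 kcal/mol to -2.4 kcal/mol holds four in five; for a step whose class is not counted, that gives the rule by the count of molecules: electronic reaction energy less 3.7 kcal/mol, margin 1.3 kcal/mol. Counting this class alone, 94 steps give a median correction of -4.4 kcal/mol, four in five between -4.7 kcal/mol and -3.8 kcal/mol; this step's own correction lies at the upper end of that range. To estimate the reaction energy with zero-point energy of a further step of this class, take 4.4 kcal/mol off its electronic reaction energy and allow a margin of 0.6 kcal/mol (how far that range reaches from its median: at least four in five of the counted steps stay within that margin); the two margins come from how far the corrections scatter; the error of the level itself is in neither. Worked on this step, the rule by the count of molecules gives 14.3 kcal/mol; the calculation has 14.2 kcal/mol; the two lie 0.1 kcal/mol apart, inside the count's margin of 1.3 kcal/mol. The class's rule on this step: 18.0 kcal/mol less 4.4 kcal/mol gives 13.6 kcal/mol, which lies 0.6 kcal/mol from the computed 14.2 kcal/mol, inside the class's margin of 0.6 kcal/mol; of the two the rule by the count of molecules lands nearer.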